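`C[C@H]1C[NH:5][C@H:6]1[C:8]#N`

The bonds to be made and broken, N5-C8 and C6-C8, are those between the labelled atoms in `C[C@H]1C[NH:5][C@H:6]1[C:8]#N>>C[C@H]1C[NH+:5]([C:8]#N)[CH-:6]1`. Sorted by what happens to the bonds, this step stands with steps that start from one molecule, from two public data sets, recomputed at one level, in which likewise a carbon-nitrogen bond forms and a carbon-carbon bond breaks. Membership goes by the changing bonds and by which of them share an atom, not by what else the molecule bears; the largest member has 10 non-hydrogen atoms. The reactant is a saturated four-membered ring of three carbons and one nitrogen, and it carries no formal charge. N5 is the ring nitrogen: it bears one hydrogen and is bonded to C6 and to a ring methylene carbon. C6 bears one hydrogen, and its other neighbours are N5, the ring carbon with the methyl group, and C8. C8 is the carbon of the cyano group, triple-bonded to its nitrogen. As drawn, N5 and C6 are direct neighbours in the ring, and C8 stands one bond from C6 and two bonds from N5. The reactant is drawn with a defined configuration at C6 and at the methyl-bearing carbon. In the step, C6-C8 breaks and N5-C8 forms, and both changes fall on the one carbon C8. New in the product is the N5-C8 bond: N5 now bears the cyano group beside its hydrogen and has a formal positive charge, while C6, with one hydrogen and no drawn configuration, has a formal negative charge. The two barriers told here count from the minimum at the reactant end of the path; in this class one molecule passes through the saddle point; all at B3LYP-D3(BJ)/def2-SVP in the gas phase, the geometries and harmonic frequencies too. A barrier with zero-point energy is the electronic barrier plus the change in the energy that vibrations retain at absolute zero. With zero-point energy the barrier of this step reads 85.9 kcal/mol, in electronic energy 88.1 kcal/mol: they differ by the correction, -2.2 kcal/mol. Among 250 steps of this class the correction runs from -3.1 kcal/mol to -1.7 kcal/mol in four cases of five, with -2.1 kcal/mol as its median; the step told here lies inside that range. The rule to carry over: electronic barrier less 2.1 kcal/mol gives the barrier with zero-point energy, within 1.0 kcal/mol for at least four in five counted steps. For this step the median correction gives 86.0 kcal/mol, the computed barrier 85.9 kcal/mol: a gap of 0.1 kcal/mol, inside the margin.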